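I start with what the forecaster could see. It had the two drawn molecules, the list of bonds that change, and the question. It had no energy, no length, no bond order. So I put myself in the same seat and read the drawing.

Partner A is `N#C[c:8]1[cH:6][cH:9]o[cH:1]1`, which bears C1, C6, C8 and C9, and partner B is `C=C[CH:7]=[O:5]`, which bears O5 and C7. The whole step is `N#C[c:8]1[cH:6][cH:9]o[cH:1]1.C=C[CH:7]=[O:5]>>C=C[C@H:7]1[C@H:1]2O[C@H:9]([CH:6]=[C:8]2C#N)[O:5]1`. Partner A is a five-membered ring with one oxygen in it and a cyano group on C8. Partner B carries a vinyl group on C7. Two new bonds close the product: C1-C7 forms, and C9-O5 forms. The drawn product keeps one double bond in the old ring, between C8 and C6, while C1-C8, C6-C9 and the carbonyl bond C7-O5 become single bonds. The reacting atoms make a ring of six at the transition state, and the arrangement asked about is exo.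

Now the forecaster's line of thought. The forecaster reasoned that the ring of partner A gives up its cyclic stabilisation and would therefore be a reluctant diene. It thought that the cyano group would pull electron density out of the ring. The forecaster judged the carbonyl group to be a weak dienophile, and it reasoned that the vinyl group would spread the electrophilic character of C7. The forecaster concluded that the climb should be costly.

On the geometry, the forecaster pictured C7 as the electrophilic end that would pair with C1. It expected the carbon-carbon bond to be the more developed of the two. The forecaster thought the oxygen a weak nucleophile toward C9, and it expected the carbon-oxygen distance to be noticeably the longer one. On position, the forecaster guessed a central transition state, since it thought the step would not be strongly downhill while one bond should still be long.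

That is the forecast. Now I go through the calculation, geometry to begin with.

I take the carbon-carbon contact. The optimised saddle point has C1-C7 measuring 1.91 Å at the transition state. On that distance, the forecast of 2.05 Å for C1-C7 was 0.14 Å too long, which counts as a hit.

Then the carbon-oxygen contact. Here the same structure shows C9-O5 measuring 1.93 Å. The forecast of 2.25 Å for C9-O5 was 0.32 Å too long.

Lengths of unlike bonds are awkward to set side by side. I want bond orders. A convention is needed for that: by bond order is meant the Wiberg bond order in the IAO basis, by charge the IAO charge, at B3LYP-D3(BJ)/def2-SVP. With it, the bond order of C9-O5 at the transition state, 0.42, is smaller than that of C1-C7, 0.56. Counted as progress, C1-C7 has made 60% of its change in bond order at the transition state, and C9-O5 has made 46% of its change in bond order. I also note a synchronicity of 0.86 at the transition state. As for the course of the path, along the path the bonds change in one stage.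

How far along is the saddle point as a whole? For that I use the average: the two forming bonds have made 53% of their change in bond order on average at the transition state. Concerning its position, the blind forecast that the transition state would be central holds: this is a central transition state.

What does it cost to get there? One more convention before any energy: energies are given in electronic energy at ωB97M-V/def2-TZVP//B3LYP-D3(BJ)/def2-SVP in the gas phase, unless something else is named, and a barrier is counted from the separated molecules. I split the cost between the fragments. In that split, the electronic distortion energy of partner B at B3LYP-D3(BJ)/def2-SVP in the gas phase, 18.9 kcal/mol, is smaller than that of partner A, 30.6 kcal/mol. Against these stands an electronic interaction energy of -22.5 kcal/mol between the two distorted partners at the transition state at B3LYP-D3(BJ)/def2-SVP in the gas phase.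

I check the end point too. The product side comes with a reaction energy of 4.4 kcal/mol in electronic energy between the separate, relaxed molecules of the two sides at ωB97M-V/def2-TZVP//B3LYP-D3(BJ)/def2-SVP in the gas phase.

The height of the saddle point remains. Across the functionals, the barrier in electronic energy above the separated molecules in the gas phase, always with the saddle point and the minima on both sides as optimised at B3LYP-D3(BJ)/def2-SVP, comes to 27.1 kcal/mol at B3LYP-D3(BJ)/def2-SVP, 27.8 kcal/mol at M06-2X/6-311+G(d,p), 22.9 kcal/mol at PBE0-D3(BJ)/def2-SVP, 31.0 kcal/mol at ωB97X-D/def2-TZVP and 28.2 kcal/mol at ωB97M-V/def2-TZVP. Now the verdict on the height: the blind forecast of 28.0 kcal/mol for the barrier in electronic energy above the separated molecules at ωB97M-V/def2-TZVP//B3LYP-D3(BJ)/def2-SVP in the gas phase was 0.2 kcal/mol too low, which counts as a hit.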